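`c1(ccco1)-c1nc2c(nc1-c1ccco1)ccc(c2)NC(N1CCC[C@@H:4](C1)[C:7]([N:6]([CH3:3])[CH2:2][CH2:5]CC)=[O:1])=O`

A butyl chain entered through C2 and a methyl group, C3, sit on N6, while the carbonyl oxygen O1 and C4, a carbon of the piperidine ring, sit on C7, in this molecule: `c1(ccco1)-c1nc2c(nc1-c1ccco1)ccc(c2)NC(N1CCC[C@@H:4](C1)[C:7]([N:6]([CH3:3])[CH2:2][CH2:5]CC)=[O:1])=O` The nitrogen of that ring carries a urea, and the far nitrogen of the urea holds a quinoxaline bearing two furan rings. The moving part is the bond C7-N6, which joins the carbonyl carbon to the nitrogen with its two chains. The motion is a turn around the carbon-nitrogen bond in a tertiary amide. In the starting form C3 stands on the side of O1, and in the final form C2 does. Every bond stays in place along the step, and both ends share one drawing. Both geometries and energies are those of the neural network potential OrbMol v2.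

The forecaster was given a note on the starting form, the drawing and the kind of step, and no number. It traced the barrier mainly to the loss of donation from the nitrogen lone pair into the carbonyl, a penalty it judged smaller in an isolated molecule, with no surroundings to stabilise the polar planar form. It then reasoned that branched C4 crowds whichever nitrogen substituent stands opposite O1, and that the twisted saddle partly relieves this strain, which placed the barrier a little under that of a simple dialkyl amide. The distant urea and the furan-bearing quinoxaline it set aside, apart from faint dispersion contacts. For the two ends, it noted that the butyl chain faced the ring at the start and the methyl group faced it at the end. It weighed the relief of putting the smaller group against the branched carbon against the lost attractive contact between chain and ring, and settled on an end form slightly below the start. At the saddle it pictured the nitrogen pyramidalising and its lone pair leaving conjugation, with the axis stretching towards a single bond.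

Barriers count from the first minimum, in gas-phase electronic energy. The rotation has a barrier of 16.7 kcal/mol. A single initial conformer stands behind the barrier. On the barrier the forecaster offered 16.0 kcal/mol, which is 0.7 kcal/mol too low. The step ends 1.6 kcal/mol below its start. The forecast of -0.3 kcal/mol for the end minus the start turned out 1.3 kcal/mol too high. Against this stands a return barrier of 18.3 kcal/mol. OrbMol v2 was fitted to ωB97M-V in def2-TZVPD.

What happens along the axis itself? C7-N6 moves from 1.35 Å in the starting form to 1.44 Å at the top of the barrier and to 1.35 Å in the final form. For the axis at the saddle point the guess came to 1.45 Å, 0.01 Å too long. The two other bonds at the carbonyl carbon follow. C7-O1 moves from 1.23 Å in the starting form to 1.20 Å at the top of the barrier and to 1.23 Å in the final form. C7-C4 stands at 1.52 Å at the top of the barrier, against 1.53 Å in the starting form and 1.53 Å in the final form. How does the nitrogen respond? In the starting form the total of the bond angles around N6 is 359°, at the top of the barrier about 330°, in the final form 358°. The two substituents on N6 can then be followed around the axis. The torsion O1-C7-N6-C2 is about -170° in the starting form, 58° at the top of the barrier and about -10° in the final form. In the starting form the torsion angle O1-C7-N6-C3 is about -5°, at the top of the barrier -65°, in the final form about -175°. At the top of the barrier both groups on N6 lean toward O1, one on each face of the carbonyl plane. Just one of the two paths over the top was calculated. The butyl chain has a motion of its own. C2-N6 turns as well on the way: the torsion angle C5-C2-N6-C3 passes from about -60° through -73° at the top of the barrier to about -110°.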